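A: Start with the groups in `FC(F)[C:4](COC/[CH:9]=[CH:6]/[CH:7]=[CH2:2])=[CH2:1]>>FC(F)[C@@:4]12COC[C@H:9]1[CH:6]=[CH:7][CH2:2][CH2:1]2`. C4 carries the difluoromethyl group and also one end of a tether: a methylene, the ether oxygen and a second methylene, which ends on C9. C1 and C2 are bare methylene ends, and C6 and C7 carry only hydrogen.

B: So what is the step?

A: The step drawn here, read from left to right, is an intramolecular Diels-Alder reaction.

B: Which bonds change as drawn?

A: C2-C1 forms and C9-C4 forms. C1-C4 drops to a single bond, C2-C7 drops to a single bond and C6-C9 drops to a single bond. C7-C6 rises to a double bond. The product has a five-membered ring holding the ether oxygen, fused to a six-membered ring. The transition state is trans.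

B: What would one expect from the structures alone?

A: The forecaster reasoned that the diene had no activation. It thought the difluoromethyl group would polarise the alkene only slightly. The tether should help entropically but should also twist the diene out of planarity. The forecaster judged that the trans fusion would add further cost as C4 became quaternary. It expected a barrier somewhat above that of a plain intramolecular cycloaddition of this size.

B: And the energy of the whole step?

A: The forecaster reasoned that turning two pi bonds into two sigma bonds should be strongly downhill. It expected the fused rings and the trans junction at a quaternary carbon to give some of that back.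

B: Before any number, how do we read the energies?

A: Unless the sentence names something else, read every energy as electronic energy at ωB97M-V/def2-TZVP on geometries from B3LYP-D3(BJ)/def2-SVP in the gas phase and every barrier as measured from the reactant at its lowest located minimum.

B: Then how high is it?

A: The calculation finds a 26.0 kcal/mol barrier at ωB97M-V/def2-TZVP//B3LYP-D3(BJ)/def2-SVP in the gas phase, in electronic energy, above the reactant at its lowest located minimum. As to that height, the blind forecast of 28.0 kcal/mol for the barrier in electronic energy above the reactant at its lowest located minimum at ωB97M-V/def2-TZVP//B3LYP-D3(BJ)/def2-SVP in the gas phase lies 2.0 kcal/mol over the calculated value and counts as a hit.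

B: Is there a second place to count from?

A: The end of the path itself is one, and there the saddle point stands at a 22.3 kcal/mol barrier at ωB97M-V/def2-TZVP//B3LYP-D3(BJ)/def2-SVP in the gas phase, in electronic energy, above the minimum at the reactant end of the path.

B: What if we keep the structures and change the level?

A: Keeping the structures of the saddle point and of the minima on both sides as B3LYP-D3(BJ)/def2-SVP gave them, the barrier in electronic energy above the reactant at its lowest located minimum in the gas phase is 21.8 kcal/mol at B3LYP-D3(BJ)/def2-SVP, 25.6 kcal/mol at M06-2X/def2-TZVP, 21.4 kcal/mol at PBE0-D3(BJ)/def2-TZVP, 25.0 kcal/mol at ωB97X-D/def2-SVP and 26.0 kcal/mol at ωB97M-V/def2-TZVP.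

B: And each against the level of the geometry?

A: From B3LYP-D3(BJ)/def2-SVP to M06-2X/def2-TZVP//B3LYP-D3(BJ)/def2-SVP the barrier, counted from the reactant at its lowest located minimum, rises by 3.8 kcal/mol; both barriers are in electronic energy in the gas phase. From B3LYP-D3(BJ)/def2-SVP to ωB97X-D/def2-SVP//B3LYP-D3(BJ)/def2-SVP the barrier, counted from the reactant at its lowest located minimum, rises by 3.2 kcal/mol; both barriers are in electronic energy in the gas phase. From B3LYP-D3(BJ)/def2-SVP to PBE0-D3(BJ)/def2-TZVP//B3LYP-D3(BJ)/def2-SVP the barrier, counted from the reactant at its lowest located minimum, moves by 0.4 kcal/mol: the two values count as about the same; both barriers are in electronic energy in the gas phase.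

B: Where does the step lead?

A: The path has a reaction energy of -36.5 kcal/mol at ωB97M-V/def2-TZVP//B3LYP-D3(BJ)/def2-SVP in the gas phase, in electronic energy, between the minima at the two ends of the path. The geometry's level gives a reaction energy of -33.1 kcal/mol at B3LYP-D3(BJ)/def2-SVP in the gas phase, in electronic energy, between the minima at the two ends of the path. The step also shows a reaction energy of -34.0 kcal/mol at ωB97M-V/def2-TZVP//B3LYP-D3(BJ)/def2-SVP in the gas phase, in electronic energy, between the reactant and the product, each at its lowest located minimum. The blind forecast of -37.0 kcal/mol for the reaction energy in electronic energy between the reactant and the product, each at its lowest located minimum at ωB97M-V/def2-TZVP//B3LYP-D3(BJ)/def2-SVP in the gas phase lies 3.0 kcal/mol under the calculated value.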